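In `C1CC([S@:8]([CH2:7][CH:6]=[CH2:9])=[O:5])C1>>C1CC([S:8][O:5][CH2:9][CH:6]=[CH2:7])C1`, the sulfur S8 of the reactant carries three groups: the oxygen O5, drawn with a double bond, a cyclobutyl ring, and an allyl chain attached through its methylene carbon C7. Next to C7 stands C6, a carbon bearing one hydrogen, and C6 is double-bonded to the terminal methylene carbon C9, which carries no substituent. The reactant is a sulfoxide with S8 as its drawn stereocentre. At the transition state the reacting atoms S8, O5, C9, C6 and C7 form a ring of five atoms. The C7-S8 bond breaks, and a new C9-O5 bond forms, joining the oxygen to the terminal carbon of the chain. S8-O5 drops to a single bond, C9-C6 drops to a single bond, and C6-C7 rises to a double bond. The product is a sulfenate ester, in which O5 links S8 to C9 and C7 has become a terminal methylene carbon.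

This reaction's class has a card (the numbers of one class's reactions, counted together), which rests on 32 reactions of our own computing; each is, as drawn, a [2,3]-sigmatropic rearrangement of an allylic sulfoxide or selenoxide (the Mislow-Evans type); these reactions all start from allyl methyl sulfoxide, an allyl methyl sulfoxide with a group on the middle carbon, an (E) group on the far end carbon or two methyl groups on the far end carbon of the allyl part, or a sulfoxide with an unsubstituted allyl group and a carbon group other than methyl on sulfur; they have 6 to 11 non-hydrogen atoms in all. All energies here are electronic, at ωB97M-V/def2-TZVP//B3LYP-D3(BJ)/def2-SVP in the gas phase, and a barrier is measured from the minimum at the reactant end of the path. The card's barriers: median 25.6 kcal/mol; eight in ten from 23.8 kcal/mol to 28.6 kcal/mol. How far the median of the others carries as an estimate, the members show: left out in turn and given it, they are missed by 1.6 kcal/mol on the mean; for 75% of them it lies within two kcal/mol. For this reaction, left out of the count, the card says 25.6 kcal/mol. 26.7 kcal/mol is the barrier from this reaction's own calculation. Held against the range that eight in ten of the card's barriers fill, this barrier lies inside it. The estimate is 1.1 kcal/mol too low; this miss is smaller than the card's mean error, 1.6 kcal/mol. At the saddle point, the card has C9-O5 between 2.02 Å and 2.12 Å in eight of ten reactions and estimates 2.07 Å; calculated: 2.05 Å; the card has C7-S8 between 2.42 Å and 2.54 Å in eight of ten reactions and estimates 2.48 Å; calculated: 2.52 Å.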